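`C[C@]1(C(F)(F)F)C[C@@H:3]2[N:4]=[N:5][C@H:1]1[CH:7]=[N:6]2>>C[C@]1(C(F)(F)F)C[CH:3]=[N:6][CH:7]=[CH:1]1.[N:5]#[N:4]`

`CC1(C)C[C@H:3]2[N:4]=[N:5][C@@H:1]1[CH:7]=[N:6]2>>CC1(C)C[CH:3]=[N:6][CH:7]=[CH:1]1.[N:5]#[N:4]`

The pair shown is made of two reactions of a single class: each time, from left to right as drawn, a retro-Diels-Alder loss of dinitrogen from the bridged adduct of an azine and an alkene or allene.

Both members share one skeleton on the left-hand side: a bicyclic molecule whose bridgehead carbons C1 and C3 are linked by three bridges of two atoms each. One bridge is the nitrogen pair N5 and N4, joined by a double bond, with N5 on C1 and N4 on C3. The second is C7 and N6, also joined by a double bond, with C7 on C1 and N6 on C3. The third is a quaternary ring carbon on C1 and a methylene carbon on C3. The right-hand side holds two molecules: dinitrogen, made of N4 and N5, and a six-membered ring of C1, C7, N6, C3, the methylene carbon and the quaternary ring carbon. The bonds C1-N5 and N4-C3 are gone. N5-N4 rises to a triple bond, C1-C7 and C3-N6 each rise to a double bond, and N6-C7 drops to a single bond. The one group that is changed stands on the quaternary ring carbon, beside a methyl group common to both members: it is a trifluoromethyl group in the trifluoromethyl member and a further methyl group in the methyl member. On the left-hand side, its ring carbon is bonded to C1, and the methylene carbon lies between that ring carbon and C3. The group therefore sits next to C1. On the right-hand side, the group stands next to C1 again, now an atom of the double bond to C7, and the methylene carbon still separates its ring carbon from C3, now an atom of the double bond to N6.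

Right-hand side less left-hand side, taken between the separate, relaxed molecules of the two sides: that is either member's reaction energy; structures are not part of the comparison: reactants and products are those optimised at B3LYP-D3(BJ)/def2-SVP for both levels; only the level changes; the reaction energies stay electronic and in the gas phase; lower means more negative or less positive, and a lower member is named only where the two differ by more than 1.0 kcal/mol.

The reaction energies at M06-2X/def2-TZVP are -37.8 kcal/mol (the trifluoromethyl member) and -35.9 kcal/mol (the methyl member), so that the trifluoromethyl member lies 1.9 kcal/mol lower.

At ωB97M-V/def2-TZVP the trifluoromethyl member shows a reaction energy of -35.7 kcal/mol, the methyl member one of -34.0 kcal/mol: a difference of 1.7 kcal/mol, and the trifluoromethyl member lies lower.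

The methyl member's reaction energy less the trifluoromethyl member's equals the energy of an exchange on paper, in which the methyl member's reaction runs forwards and the trifluoromethyl member's backwards.

Putting ωB97M-V/def2-TZVP in place of M06-2X/def2-TZVP shifts the trifluoromethyl member's reaction energy by +2.1 kcal/mol and the methyl member's by +1.9 kcal/mol; the difference between the two changes by 0.2 kcal/mol, from +1.9 kcal/mol to +1.7 kcal/mol.

In this class, where 416 pairs of 385 reactions are counted, 0.2 kcal/mol is the median size of a difference's change, 2.0 kcal/mol that of a reaction energy's shift; in eight pairs out of ten the change is 0.3 kcal/mol or less; of 201 pairs with a lower member at M06-2X/def2-TZVP, that member is still the lower at ωB97M-V/def2-TZVP in 183, the other one in none, and the call is too close in 18; the pairs counted for the class include this pair.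

For a pair of the class that was not counted, the difference at ωB97M-V/def2-TZVP can be put equal to the one at M06-2X/def2-TZVP, a rule that is off by 0.3 kcal/mol or less eight times out of ten; in 183 of the 201 ranked pairs the lower member stays the same; one reaction energy alone shifts by 2.0 kcal/mol in the median, at least double the 0.2 kcal/mol of a difference; the counts compare one setting with the other and give no verdict on either level.

In this pair the difference changes by 0.2 kcal/mol, within the rule's 0.3 kcal/mol; the trifluoromethyl member stays the lower member, at M06-2X/def2-TZVP and at ωB97M-V/def2-TZVP.

How often such an estimate holds was counted on some computed cases of the class; for further cases it may hold less often.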